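Which groups sit at the reacting atoms in `CC(=O)[N-:1][N+:8](C)=[CH2:5].OC[C:2]#[CH:4]>>CC(=O)[N:1]1[N:8](C)[CH2:5][C:2](CO)=[CH:4]1`? On the left-hand molecule, N1 carries an acetyl group and a formal negative charge. Its neighbour N8 carries a methyl group and a formal positive charge, and N8 is doubly bonded to C5, a methylene end with two hydrogens. On the alkyne, C4 is the terminal carbon and carries one hydrogen. C2 carries a hydroxymethyl group, whose hydroxyl oxygen stands one carbon away from C2.

What are the two molecules as wholes? The first, `[CH2:5]=[N+:8](C)[N-:1]C(C)=O`, is an open chain that runs from C5 through N8 to N1, with the acetyl group at the N1 end. Its two formal charges cancel, and the molecule is neutral. The second, `C#CCO`, is a terminal alkyne that bears a primary alcohol on its one substituent, and it has no formal charges.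

What kind of step joins them?

The step drawn here, read from left to right, is a 1,3-dipolar cycloaddition of an azomethine imine to an alkyne.

Which new bonds does the drawing call for? Two bonds form. C5-C2 forms between the methylene end of the chain and the alkyne carbon that bears the hydroxymethyl group. N1-C4 forms between the acetylated nitrogen and the terminal alkyne carbon. The two ends of the chain therefore go to the two alkyne carbons in this one orientation, as drawn, and in the same step.

What becomes of the bonds already there? Nothing breaks outright. C5-N8 drops to a single bond, and C2-C4 drops to a double bond. The nitrogen-nitrogen bond is drawn single on both sides, and the formal charges on the two nitrogens are gone from the right-hand side.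

What does the product look like? In `CC(=O)[N:1]1[CH:4]=[C:2](CO)[CH2:5][N:8]1C` a five-membered ring has closed, and its atoms run N1, N8, C5, C2, C4 and back to N1. The acetyl group stays on N1 and the methyl group on N8. C5 is now a ring methylene between N8 and C2. C2 keeps its hydroxymethyl group and is doubly bonded to C4, which keeps its hydrogen and is bonded to N1.

Counted from the complex of the two partners, the energies are electronic, at B3LYP-D3(BJ)/def2-SVP in the gas phase; how far a bond has come is measured by the share made of its change in Wiberg bond order from end to end of the path. 9.9 kcal/mol up to the saddle point, -61.0 kcal/mol from end to end of the path. The saddle point in numbers: C5-C2 2.30 Å (bond order 0.27) and N1-C4 2.26 Å (bond order 0.26).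

There the two forming bonds have come 24% of their way on the mean; in its class, 57 steps computed alike, the median is 24% and eight of ten lie between 23% and 26%: this step lies at that median. Cut in two at their median reaction energy, -58.7 kcal/mol, these steps stand so: the more downhill half has its saddle points at a median of 24%, the other half at 25%: within a point of each other: in this class the two halves do not part; this step is of the more downhill half. Over 87 classes computed alike the classes' saddle points lie at a median of 27% in the most downhill third of the classes, by their median reaction energies (-107.9 kcal/mol to -31.5 kcal/mol), of 39% in the middle third and of 51% in the third at the uphill end (-9.5 kcal/mol to +39.7 kcal/mol); this step's class, at -58.7 kcal/mol, stands in the first third; for related steps textbooks know this direction, the more downhill the earlier the saddle point, as the Hammond postulate. On a next step of this step's class allow for 2 points to either side of the class's median: eight of ten or more of its steps lie within that.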